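`CC(C)/[CH:2]=[S+:4]/[O-:5].Clc1cccc([CH:3]=[CH2:1])c1>>CC(C)[C@@H:2]1[S:4][O:5][CH2:1][C@H:3]1c1cccc(Cl)c1`

`CC(C)/[CH:2]=[S+:4]/[O-:5].CN(C)C(=O)[CH:3]=[CH2:1]>>CC(C)[C@@H:2]1[S:4][O:5][CH2:1][C@H:3]1C(=O)N(C)C`

The pair shown is made of two reactions of a single class: from left to right as drawn, a 1,3-dipolar cycloaddition of a sulfine (a thiocarbonyl oxide) to an alkene each time.

One swap separates the two: the group on C3, a 3-chlorophenyl ring in the 3-chlorophenyl member and a dimethylcarbamoyl group in the dimethylcarbamoyl member. Left-hand side, both members: two molecules. One is the sulfine `CC(C)/[CH:2]=[S+:4]/[O-:5]`, with C2 double-bonded to S4, S4 bonded to O5, a formal plus on S4, a formal minus on O5, and an isopropyl group on C2. The other is the alkene, `Clc1cccc([CH:3]=[CH2:1])c1` for the 3-chlorophenyl member and `CN(C)C(=O)[CH:3]=[CH2:1]` for the dimethylcarbamoyl member, with C3 double-bonded to the methylene end C1. Right-hand side: one neutral molecule, `CC(C)[C@@H:2]1[S:4][O:5][CH2:1][C@H:3]1c1cccc(Cl)c1` for the 3-chlorophenyl member and `CC(C)[C@@H:2]1[S:4][O:5][CH2:1][C@H:3]1C(=O)N(C)C` for the dimethylcarbamoyl member. Its new ring has five atoms, running C2, S4, O5, C1, C3 and back to C2. Two bonds form, C2-C3 and O5-C1. C2-S4 drops to a single bond, and so does C3-C1. No pair of atoms bonded on the left is parted on the right, and the two formal charges are gone. Now the swapped group's place: it sits directly on C3, an atom of both C2-C3 and C3-C1. On the left C3 is an alkene carbon; on the right it is a ring carbon bonded to C2 and C1. The atom attached to C3 is the carbonyl carbon in the dimethylcarbamoyl member and a benzene ring carbon in the 3-chlorophenyl member, with the chlorine two ring bonds from it.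

Lower means more negative or less positive, and a lower member is named only where the two differ by more than 1.0 kcal/mol; the reaction energies compared come from the single level B3LYP-D3(BJ)/def2-SVP, for the gas phase; one definition serves both members: right-hand side less left-hand side, taken between the separate, relaxed molecules of the two sides; neither kind of energy has structures of its own: structures and harmonic frequencies are those of B3LYP-D3(BJ)/def2-SVP; the zero-point-corrected energy of a molecule is its electronic energy together with what its harmonic vibrations hold at absolute zero.

The 3-chlorophenyl member's reaction energy in electronic energy amounts to -42.4 kcal/mol, the dimethylcarbamoyl member's to -45.3 kcal/mol; the difference comes to 2.9 kcal/mol, and the lower value belongs to the dimethylcarbamoyl member.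

For the reaction energy in the zero-point-corrected energy the calculation returns -37.8 kcal/mol for the 3-chlorophenyl member and -40.3 kcal/mol for the dimethylcarbamoyl member: the dimethylcarbamoyl member is lower in reaction energy by 2.5 kcal/mol.

On paper, the dimethylcarbamoyl member's reaction forwards and the 3-chlorophenyl member's backwards add up to an exchange, whose energy is the dimethylcarbamoyl member's reaction energy less the 3-chlorophenyl member's.

Between electronic energy and the zero-point-corrected energy the shifts in reaction energy are +4.6 kcal/mol for the 3-chlorophenyl member, +5.0 kcal/mol for the dimethylcarbamoyl member; the difference between the two changes by 0.4 kcal/mol, from -2.9 kcal/mol to -2.5 kcal/mol.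

Within the class (480 counted pairs from 376 reactions), the median sizes are 4.8 kcal/mol for the shift of a reaction energy and 0.2 kcal/mol for the change of a difference; in eight pairs out of ten the change stays at 0.4 kcal/mol or less; 374 pairs can be ranked in electronic energy, and in the zero-point-corrected energy the ranking is unchanged in 360, reversed in none and lost, as too close, in 14; this pair is part of that count.

For one more pair from the class, carry the difference in electronic energy over unchanged; eight times out of ten the difference in the zero-point-corrected energy lies within 0.4 kcal/mol of that; of the 374 ranked pairs the ranking survives in 360; one reaction energy alone shifts by 4.8 kcal/mol in the median, at least double the 0.2 kcal/mol of a difference; agreement between the two settings is counted; the accuracy of the harmonic treatment is a separate matter.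

Held against that rule, this pair's difference changes by 0.4 kcal/mol, within the rule's 0.4 kcal/mol; and the dimethylcarbamoyl member keeps the lower reaction energy from electronic energy to the zero-point-corrected energy.

How often such an estimate holds was counted on some computed cases of the class; for further cases it may hold less often.

Oxidised sulfur needs a larger basis than def2-SVP. The electronic reaction energies are better taken from ωB97M-V/def2-TZVP, which on the same geometries gives -34.4 kcal/mol for the 3-chlorophenyl member and -36.6 kcal/mol for the dimethylcarbamoyl member.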